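The ring in which the bonds change holds five reacting atoms at the saddle point of `CC(=O)[CH:8]=[N+:3]=[N-:1].CCC[C:6]#[C:5]C>>CCC[C:6]1=[C:5](C)[C@H:8](C(C)=O)[N:3]=[N:1]1`: C8, N3, N1, C6 and C5. The step drawn here, read from left to right, is a 1,3-dipolar cycloaddition of a diazo compound to an alkyne.

What can be read off the drawing? C8 carries the carbonyl group and one hydrogen, and it is bonded to N3, which is bonded to N1. The left side puts a positive formal charge on N3 and a negative one on N1. On the other partner, C5 bears a methyl group and C6 a propyl group. Two bonds form, C8-C5 and N1-C6. C8-N3 drops to a single bond, and C5-C6 is drawn triple on the left and double on the right. In the calculation, the carbonyl group on C8 is s-trans at the saddle point, its oxygen on the side of its bond to C8 away from the double bond C8-N3.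

Where was this structure found? The saddle point and the minima on both sides were optimised at B3LYP-D3(BJ)/def2-SVP in the gas phase, and every other level here is a single point on those geometries. A barrier is always a barrier at some level, and a careful reader asks which one stands behind each number. How high is the barrier at the geometry's own level? What does each other level give?

Unless something else is named, an energy here is an electronic energy at B3LYP-D3(BJ)/def2-SVP in the gas phase and a barrier is counted from the separated molecules. The climb to this saddle point comes out as a 16.0 kcal/mol barrier at B3LYP-D3(BJ)/def2-SVP in the gas phase, in electronic energy, above the separated molecules. Now the single points, one level at a time. The first brings a 23.0 kcal/mol barrier at B3LYP/6-31G(d)//B3LYP-D3(BJ)/def2-SVP in the gas phase, in electronic energy, above the separated molecules. Keeping the basis set of the geometry's level and changing the functional brings a 15.6 kcal/mol barrier at PBE0-D3(BJ)/def2-SVP//B3LYP-D3(BJ)/def2-SVP in the gas phase, in electronic energy, above the separated molecules. Changing both the functional and the basis set brings a 22.8 kcal/mol barrier at ωB97X-D/def2-TZVP//B3LYP-D3(BJ)/def2-SVP in the gas phase, in electronic energy, above the separated molecules.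

Past the saddle point lies the product, `CCCC1=C(C)[C@H](C(C)=O)N=N1`. What reaction energy does each level assign to it? The geometry's own level yields a -47.1 kcal/mol reaction energy at B3LYP-D3(BJ)/def2-SVP in the gas phase, in electronic energy, between the separate, relaxed molecules of the two sides. The first single point brings a -41.4 kcal/mol reaction energy at B3LYP/6-31G(d)//B3LYP-D3(BJ)/def2-SVP in the gas phase, in electronic energy, between the separate, relaxed molecules of the two sides. The next brings a -55.4 kcal/mol reaction energy at PBE0-D3(BJ)/def2-SVP//B3LYP-D3(BJ)/def2-SVP in the gas phase, in electronic energy, between the separate, relaxed molecules of the two sides. The last brings a -47.5 kcal/mol reaction energy at ωB97X-D/def2-TZVP//B3LYP-D3(BJ)/def2-SVP in the gas phase, in electronic energy, between the separate, relaxed molecules of the two sides.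

How large is the gap between each barrier and the one at the geometry's own level? Take the levels in the same order. Going from B3LYP-D3(BJ)/def2-SVP to B3LYP/6-31G(d)//B3LYP-D3(BJ)/def2-SVP, in electronic energy in the gas phase, raises the barrier, counted from the separated molecules, by 7.0 kcal/mol. For the next level, going from B3LYP-D3(BJ)/def2-SVP to PBE0-D3(BJ)/def2-SVP//B3LYP-D3(BJ)/def2-SVP, in electronic energy in the gas phase, moves the barrier, counted from the separated molecules, by 0.4 kcal/mol: the two values count as about the same. Finally, going from B3LYP-D3(BJ)/def2-SVP to ωB97X-D/def2-TZVP//B3LYP-D3(BJ)/def2-SVP, in electronic energy in the gas phase, raises the barrier, counted from the separated molecules, by 6.8 kcal/mol.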